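A: Here is the problem. Take the step `[H]/N=[C:1](\[N:3](C)O)[NH:9][CH2:2]C>>C[N:3](O)[CH2:2]C.N=[C:1]=[NH:9]`, in which one reactant gives two products. How high is the barrier, and what is the reaction energy, in the following convention?

The saddle point and the energies are the RGD1 data set's: electronic energies at B3LYP-D3/TZVP in the gas phase, each side as the set optimised it, each molecule on its own. The set assigned the saddle point to this reaction with a trained classifier and reports no path followed from it at a DFT level. Bond orders (Wiberg, IAO basis) and IAO charges are ours, at B3LYP-D3(BJ)/def2-SVP on the set's geometries.

B: Read the structures to me before any number.

A: In the reactant, C1 carries three nitrogens: an imine nitrogen, N3 with its methyl and hydroxyl groups, and N9 with the ethyl group attached through C2. In the products, C2 sits on N3, and C1 keeps only the imine nitrogen and N9.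

B: Which bonds change, then?

A: C2-N3 forms. C2-N9 breaks and N3-C1 breaks.

B: What kind of transition state does that make?

A: The reacting atoms C1, N3, C2 and N9 form a ring of four atoms, with the ethyl carbon held between two nitrogens.

B: How is C2 held between them at the saddle point?

A: The optimised structure has C2-N3 at 2.20 Å at the transition state and C2-N9 at 2.25 Å.

B: Of the two breaking bonds, which has changed further?

A: In terms of bond order, at the transition state, C2-N9 is further along than N3-C1.

B: And where does the saddle point stand overall?

A: By the average, the three forming and breaking bonds have made 40% of their change in bond order on average at the transition state.

B: Now the height.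

A: The calculation finds a 79.1 kcal/mol barrier above the reactant.

B: And the balance between the two sides?

A: It comes out as a 17.4 kcal/mol reaction energy.

B: What of the way back?

A: The back reaction meets a 61.7 kcal/mol reverse barrier above the separate products.

Answer: a barrier of 79.1 kcal/mol above the reactant at B3LYP-D3/TZVP; a reaction energy of 17.4 kcal/mol at B3LYP-D3/TZVP.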